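A: The step as drawn is `CCc1n(Cc2ccc(cc2)O[CH:8][c:9]2c(cccc2)C)c2c(c(cc(C)n2)C)n1.c1cccc(c1)S(=O)([CH:6]=[CH2:2])=O>>c1cc(Cn2c3nc(cc(c3nc2CC)C)C)ccc1O[C@@H:8]([CH2:2][CH:6]S(=O)(=O)c1ccccc1)[c:9]1c(cccc1)C`. The forecaster's first thought was that C8 should be a stabilised radical. Its spin should spread into the ortho-tolyl ring through C9, and the aryloxy oxygen should add further stabilisation. That oxygen should also make the radical nucleophilic.

B: What kind of step is it?

A: The step is an attack of a carbon radical on an alkene bearing an acceptor group.

B: And the partner?

A: The forecaster reasoned that the sulfonyl group would lower the acceptor orbital of the alkene, so polar matching should favour attack at C2. Some charge should flow from the radical to the sulfone in the transition state.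

B: Did anything work against that?

A: The forecaster reasoned that much of the benzylic stabilisation would be lost on addition. The product radical should gain only modest stabilisation from the sulfonyl group. The ortho methyl group should twist the aryl ring slightly, and C8 would have to pyramidalise. The step should therefore be only moderately exothermic.

B: What about the two partners lying side by side?

A: The forecaster expected the large flat substrate to stack with the phenyl sulfone and bind well by dispersion. Some of that binding might be lost at the transition state, and that would raise the barrier. From these points the forecaster inferred a barrier.

B: And the geometry?

A: The forecaster judged that a stabilised radical adding with modest exothermicity should have a fairly early to central transition state. It inferred a length for C8-C2 from that.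

B: So what does the calculation say?

A: The source of the coordinates and energies is OrbMol v2, which is a neural network potential. For the energies, the measure is gas-phase electronic energy, from the complex of both partners.

B: How high is the barrier?

A: The step comes in with a 15.5 kcal/mol barrier. The blind forecast of 11.0 kcal/mol for the barrier lay 4.5 kcal/mol too low. Just one starting arrangement and conformer of the partners was followed.

B: And the energy of the whole step?

A: The calculation yields a reaction energy of -2.2 kcal/mol from the first minimum to the last.

B: What do the two neighbouring bonds look like?

A: The alkene bond comes with C2-C6 of length 1.32 Å at the reactant end, a C2-C6 distance of 1.37 Å at the saddle and a C2-C6 distance of 1.48 Å at the product end. The bond from the radical carbon to the ring comes with a C8-C9 length of 1.40 Å at the start of the path, a C8-C9 distance of 1.45 Å at the transition state and a C8-C9 distance of 1.51 Å at the product end of the path.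

B: And the new bond itself?

A: The product has C8-C2 at 1.58 Å at the end of the path. The saddle point shows C8-C2 measuring 2.14 Å in the transition structure. The forecast of 2.25 Å for C8-C2 ended up 0.11 Å too long. The potential approximates ωB97M-V/def2-TZVPD.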